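Look first at what is drawn. The reactant is `CC1OC1C(N)C=O`, and with its labels it reads `NC(C1[O:5][CH:9]1[CH3:6])[CH:2]=[O:1]`. You see a three-membered ring made of O5, C9 and one further carbon. C9 carries the methyl group C6, and H6 is one of the hydrogens on that methyl group. The other ring carbon is joined to a carbon that bears the amino group, and that same carbon bears the aldehyde, C2 with its oxygen O1. The amino group sits beside the reacting atoms and is itself untouched.

What has to happen to reach `[CH2:6]=[CH:9]C1[O:5][CH:2]([OH:1])C1N`? C2-O5 forms and O1-H6 forms. C6-H6 breaks and C9-O5 breaks. C2-O1 drops to a single bond, and C9-C6 rises to a double bond. The product as drawn has a four-membered ring holding O5 and C2, with a hydroxyl group on C2 and a vinyl group on the opposite ring carbon. At the transition state the reacting atoms form a ring of six atoms.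

What would you expect with no computer at hand? The forecaster reasoned that taking a hydrogen from a plain methyl group while two carbon-oxygen bonds rearrange should be costly. It reasoned that the gas phase would offer nothing to steady any charge, and that the amino group would help only weakly. The forecaster thought the ring bond to oxygen would be the weakest participant, so it expected C9-O5 to lengthen before C2-O5 closes. The forecaster judged the energy balance to be nearly even, so it expected a transition state midway along. With the bond changes staggered, it expected two stages: ring opening with hydrogen departure, then closure of the new ring with the hydrogen settling on O1.

Now walk the path. Two conventions before any number: the level is B3LYP-D3(BJ)/def2-SVP in the gas phase and the energies are given in electronic energy, unless something else is named; a barrier is counted from the minimum at the reactant end of the path. Also, bond orders are Wiberg bond orders in the IAO basis.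

Where do the atoms stand at the reactant end of the stretch? Watch the distance between the aldehyde carbon and the ring oxygen, and the distance from the methyl hydrogen to O1: at 1% of the stretch of the path in which the bonds change the electronic energy at B3LYP-D3(BJ)/def2-SVP in the gas phase is 20.5 kcal/mol above the minimum at the reactant end of the path, with C2-O5 at 2.27 Å (bond order 0.07), O1-H6 at 1.89 Å (0.04), C6-H6 at 1.09 Å (0.90), C9-O5 at 1.60 Å (0.86).

How high is the top? The path's summit gives a 54.6 kcal/mol barrier in electronic energy above the minimum at the reactant end of the path at B3LYP-D3(BJ)/def2-SVP in the gas phase. Single-point energies on the same geometries yield a 59.4 kcal/mol barrier in electronic energy above the minimum at the reactant end of the path at ωB97M-V/def2-TZVP//B3LYP-D3(BJ)/def2-SVP in the gas phase. On the height: the blind forecast of 45.0 kcal/mol for the barrier in electronic energy above the minimum at the reactant end of the path at B3LYP-D3(BJ)/def2-SVP in the gas phase came out 9.6 kcal/mol too low.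

And where along the stretch does that summit lie? In the calculation, the transition state comes at 51% of the stretch of the path in which the bonds change. The blind forecast that the transition state would be central holds: judged by how far the bond changes have come, the transition state is central.

Next, look past the summit and ask where the hydrogen now sits and what is left of the old ring bond: at 76% of the stretch of the path in which the bonds change the electronic energy at B3LYP-D3(BJ)/def2-SVP in the gas phase is 32.2 kcal/mol above the minimum at the reactant end of the path, with C2-O5 at 1.79 Å (bond order 0.70), O1-H6 at 0.99 Å (0.75), C6-H6 at 1.77 Å (0.09), C9-O5 at 2.15 Å (0.09).

Do the four bonds change one after the other? Turning to the sequence, the blind forecast that C9-O5 would change before C2-O5 along the path has the numbers leaning in its favour: past the summit they put C9-O5 ahead, though not by enough on every measure for a firm call. As for the profile of the whole path, the forecast that the path would run in two stages does not hold: the path has a single stage.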